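The forecaster's first thought went to the five-membered ring and the boron sitting on it: `COC(=O)O[C:1]1=[CH:9][C@@H:7]([B:5](OC)OC)[CH:8]=[CH:2]1>>COC(=O)O[C:1]1=[CH:2][C@H:8]([B:5](OC)OC)[CH:7]=[CH:9]1`. The step drawn here, read from left to right, is a [1,5]-sigmatropic shift of a boryl group around a cyclopentadiene ring. The two sides of this step are mirror images of one molecule, which a drawing without stereo marks does not show: the step is degenerate.

Reading the drawing the way a synthetic chemist reads a scheme, start on the left. The ring runs C1, C9, C7, C8, C2 and back to C1. C7 is the ring carbon with no double bond, and it holds B5, which carries two methoxy groups. C1 holds the carbonate group. The double bonds lie between C1 and C9 and between C8 and C2. On the right, B5 sits on C8, and the double bonds lie between C1 and C2 and between C7 and C9. B5-C7 breaks and B5-C8 forms, which moves boron to the neighbouring ring carbon. In the same step C7-C9 rises to a double bond and C2-C1 rises to a double bond, while C8-C2 drops to a single bond and C1-C9 drops to a single bond. The carbonate group stays on C1 on both sides of the arrow. That much anyone can read from the drawing.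

The rest of this first part is expectation. The forecaster reasoned that a ring alike on both sides of C1 would call for a symmetric transition state. It reasoned that boron would bridge C7 and C8 at equal distances. The forecaster concluded that the transition state would be central.

Then came the height of the step. The forecaster pictured the empty orbital on boron reaching over to the ring while the old bond was breaking. The forecaster argued that lone pairs on the two methoxy oxygens would feed that orbital and make it a poorer acceptor. That should raise the barrier. It reasoned that the ring would hold the receiving carbon close to boron and that this would keep the barrier in check. The forecaster judged the carbonate group on C1 to be remote from the forming and breaking bonds. Its pull on the ring was expected to work slightly against boron, and the forecaster thought the effect would be small. The forecaster concluded with a single figure for the barrier.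

The lengths came last. It expected both partial bonds from boron to be stretched past a normal single bond and still in bonding contact. Symmetry should make the two equal, and the forecaster judged one figure enough for both.

Now the calculation takes over. For the numbers that come, energies are given in electronic energy at ωB97M-V/def2-TZVP//B3LYP-D3(BJ)/def2-SVP in the gas phase, unless something else is named, and a barrier is counted from the reactant at its lowest located minimum. The path has a single stage, and its saddle point has a single imaginary frequency of 422i cm-1. Across the step the calculation has a 0.0 kcal/mol reaction energy in electronic energy between the separate, relaxed molecules of the two sides at ωB97M-V/def2-TZVP//B3LYP-D3(BJ)/def2-SVP in the gas phase. To get across, the molecule has to clear a barrier in electronic energy above the reactant at its lowest located minimum at ωB97M-V/def2-TZVP//B3LYP-D3(BJ)/def2-SVP in the gas phase that comes to 13.7 kcal/mol. The blind forecast of 19.0 kcal/mol for the barrier in electronic energy above the reactant at its lowest located minimum at ωB97M-V/def2-TZVP//B3LYP-D3(BJ)/def2-SVP in the gas phase lies 5.3 kcal/mol over the calculated value.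

Boron's two contacts are next. The path has a B5-C7 distance of 1.61 Å at the reactant end of the path and a B5-C8 distance of 1.61 Å at the product end of the path. On the receiving side the optimised structure has a B5-C8 distance of 1.82 Å at the transition state. The forecast of 2.15 Å for B5-C8 is 0.33 Å longer than the calculated value. The departing side shows a B5-C7 distance of 1.82 Å. The forecast of 2.15 Å for B5-C7 is 0.33 Å longer than the calculated value. B5-C8 at the transition state, 1.82 Å, and B5-C7, 1.82 Å, are about the same.

To judge how far the bonds have changed, a yardstick is needed: by bond order is meant the Wiberg bond order in the IAO basis, by charge the IAO charge, at B3LYP-D3(BJ)/def2-SVP. Boron's contacts stand with B5-C8 with a bond order of 0.48 at the transition state and B5-C7 with a bond order of 0.48. Around the ring the calculation has C7-C9 with a bond order of 1.30 and C8-C2 with a bond order of 1.31. The remaining pair of ring bonds comes in with C2-C1 with a bond order of 1.40 and C1-C9 with a bond order of 1.41.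

The charges can be read in pairs. Boron appears as B5 with a charge of 0.50 e at the reactant end of the path and B5 with a charge of 0.50 e at the transition state. The carbon that gives boron up appears as C7 with a charge of -0.26 e at the reactant end of the path and C7 with a charge of -0.20 e at the transition state. The carbon that receives it appears as C8 with a charge of -0.13 e at the reactant end of the path and C8 with a charge of -0.19 e at the transition state.

That leaves the look of the transition state. B5-C8 has made 52% of its change in bond order, and B5-C7 has made 46% of its change in bond order. On average the two forming and breaking bonds stand at 49% of their change in bond order, and the structure has a synchronicity of 0.94 at the transition state. Of the stretching of the two forming and breaking bonds in the imaginary mode, B5-C8 makes up 51%, and of the stretching of the two forming and breaking bonds in the imaginary mode, B5-C7 makes up 49%. The blind forecast that the transition state would be central holds: the transition state is central.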